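`FC/[C:5](=[O+:8]/[O-:9])[CH2:4]F`

Let us begin with the drawing itself. C5 carries three things: the oxygen O8, doubly bonded to it, and two fluoromethyl groups. O8 bears a positive formal charge and holds O9, which bears a negative formal charge and stands at the end of the oxygen chain. One of the two fluoromethyl groups is the one we care about: its carbon is C4, and beside the fluorine on C4 sit two hydrogens, one of them named H4. The other fluoromethyl group looks the same on both sides of the arrow.

Here is the whole step, left to right: `FC/[C:5](=[O+:8]/[O-:9])[CH2:4]F>>FC/[C:5]([O:8][OH:9])=[CH:4]\F`.

The step drawn here, read from left to right, is a 1,4-shift of a hydrogen from the syn alkyl group of a carbonyl oxide to its end oxygen.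

Reading across the arrow, we find the former H4 on O9 on the right, O9 still on O8, and the formal charges gone. H4-O9 forms and H4-C4 breaks. C4-C5 rises to a double bond, and C5-O8 drops to a single bond. On the right, C5 carries O8, C4 and the unchanged fluoromethyl group, while C4 keeps its fluorine and its other hydrogen. So H4 is the atom that changes partner.

We need two conventions on the board. For the energies, energies are given in electronic energy at B3LYP-D3(BJ)/def2-SVP in the gas phase, unless something else is named, and a barrier is counted from the minimum at the reactant end of the path. For the bonds, the bond orders are of Wiberg's kind, in the IAO basis.

We keep our eyes on H4 and its two partners, C4 and O9. 1% into the stretch of the path in which the bonds change, the electronic energy at B3LYP-D3(BJ)/def2-SVP in the gas phase stands at 5.0 kcal/mol above the minimum at the reactant end of the path; H4-O9 is 1.92 Å long (bond order 0.06), H4-C4 is 1.11 Å long (0.85).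

What is the height of the climb, counted from the reactant end? The calculation gives a barrier in electronic energy above the minimum at the reactant end of the path at B3LYP-D3(BJ)/def2-SVP in the gas phase that comes to 16.7 kcal/mol. Right beside it stands a barrier in electronic energy above the minimum at the reactant end of the path at ωB97M-V/def2-TZVP//B3LYP-D3(BJ)/def2-SVP in the gas phase that comes to 16.8 kcal/mol.

Where along the stretch does the transition state lie? The transition state comes at 38% of the stretch of the path in which the bonds change.

And how far have the bond changes come there? Judged by how far the bond changes have come at the transition state, 44% on average (under 40% early, over 60% late), the transition state is central; the per cent of the stretch says where it lies on the way, which is another measure.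

Along the path the bonds change in one stage.

Now we turn to H4-O9 and H4-C4 on the other side of the top. 74% into the stretch of the path in which the bonds change, the electronic energy at B3LYP-D3(BJ)/def2-SVP in the gas phase stands at 0.1 kcal/mol below the minimum at the reactant end of the path; H4-O9 is 1.00 Å long (bond order 0.76), H4-C4 is 1.79 Å long (0.09).

The point at 74% of that stretch is not the path's end: its energy stands 18.2 kcal/mol above the minimum at the product end of the path. The step comes out with a reaction energy in electronic energy between the minima at the two ends of the path at B3LYP-D3(BJ)/def2-SVP in the gas phase that comes to -18.3 kcal/mol.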